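In `O=c1o[cH:5][cH:3][cH:9][cH:4]1` the ring oxygen sits on C5 and the carbonyl carbon of the lactone on C4, and C5 and C4 each carry one hydrogen. C3 and C9 lie between them in the six-membered ring. In `CCC[CH:2]=[CH2:7]` C2 carries a propyl chain and one hydrogen, while C7 is a methylene end. The reaction as drawn is `O=c1o[cH:5][cH:3][cH:9][cH:4]1.CCC[CH:2]=[CH2:7]>>CCC[C@H:2]1[C@H:5]2OC(=O)[C@H:4]([CH:9]=[CH:3]2)[CH2:7]1`. As drawn, from left to right, this step is a Diels-Alder reaction of a 2-pyrone with an alkene. Two bonds form: C4-C7 joins the carbon next to the carbonyl group to the methylene end, and C5-C2 joins the carbon next to the ring oxygen to the carbon with the propyl chain. C7-C2, C4-C9 and C3-C5 each drop to a single bond, and C9-C3 rises to a double bond. The product has a new six-membered carbocycle, spanned between C4 and C5 by the oxygen and the carbonyl carbon of the lactone. C5 now bears the ring oxygen and C2, C4 bears the carbonyl carbon and C7, and C2 bears the propyl chain, C5 and C7. Both barriers are electronic energies in the gas phase, counted from the separated molecules, on geometries from B3LYP-D3(BJ)/def2-SVP. From B3LYP/def2-SVP to B3LYP-D3(BJ)/def2-SVP this step's barrier goes from 26.5 kcal/mol to 17.1 kcal/mol: by -9.4 kcal/mol. Over 180 steps of the class, computed alike, that change has a median of -12.4 kcal/mol; its middle eight tenths run from -13.5 kcal/mol to -11.0 kcal/mol: this step lies over the upper end of that span. What carries over to a next step computed alike is the barrier at B3LYP/def2-SVP plus the class's median, with an allowance of 1.4 kcal/mol, as an estimate of the barrier at B3LYP-D3(BJ)/def2-SVP: eight of ten or more of the counted steps lay inside. This step's own barriers, 26.5 kcal/mol at B3LYP/def2-SVP and 17.1 kcal/mol at B3LYP-D3(BJ)/def2-SVP, differ by 9.4 kcal/mol; the sum with the median, 14.1 kcal/mol, is 3.0 kcal/mol off, outside the allowance. None of the 180 steps counted is this step.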